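Every bond survives this step, and the start and the end share one drawing: `[cH:9]1cccc2nc[cH:7][c:2]([c:4]21)-[c:10]1[c:1](nn(-c2ccccc2)[cH:5]1)[CH3:8]`. A phenyl group sits on a nitrogen of the five-membered pyrazole ring, and the moving part is the bond C10-C2, which ties that ring to the nitrogen-bearing ring of a quinoline. The motion is a biaryl-type turn through the plane. Next to the axis, C5 bears a hydrogen, C1 bears a methyl group, C7 bears a hydrogen and C4 belongs to a fused ring. Both energies and geometries were obtained with a neural network potential named OrbMol v2.

Seeing only the drawing, the forecaster took both sides of C10-C2 to be crowded, with the methyl group on C1 on one side and the fused ring, whose peri hydrogen H9 projects toward the bond, on the other, and so judged that the start would be strongly twisted. Among the flat arrangements, the forecaster chose the one pressing the methyl group against H7 and H5 against H9, since the alternative would drive the methyl group into the peri hydrogen. The forecaster reasoned that the five-membered ring splays its substituents outward, softening each contact relative to a comparable six-membered biaryl. The methyl contact was likened to that in an ortho-methylated biaryl, and the other to a milder version of the contact in a phenylnaphthalene. Neither seemed severe alone, though together they would demand angle opening and some ring buckling, with a little conjugation gained on flattening. The forecaster added a comparable cost for each contact to reach a barrier, and judged the conjugation gain too feeble to hold the minimum near the plane, while the eased five-membered geometry left the rings short of perpendicular.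

The calculation traced one passage through a single saddle point. At the saddle point C1 faces C7 and C5 faces C4. At the saddle point the torsion C1-C10-C2-C4 comes to 180°. At the start the twist of one ring against the other is about 50°, at the transition state 0°, at the end about 50°. The forecast of 60° for the twist at the start was about 10° too wide. Where C1 passes C7, the nearest approach is H8···H7 at 2.06 Å; on the edge where C5 faces C4, the closest contact at the transition state is H5···H9 at 1.72 Å. At the transition state C10-C2 stands at 1.48 Å; it is 1.47 Å at the start and 1.47 Å at the end. The angle C10-C2-C7 is 120° at the start, 119° at the saddle and 120° at the end. The measure is gas-phase electronic energy, from the first minimum, if nothing else is said. The step demands a climb of 7.0 kcal/mol in electronic energy to the saddle point and carries a free energy barrier of 8.4 kcal/mol at 298 K (low modes treated after Grimme). The barrier belongs to a single starting conformer. For the barrier in electronic energy the guess, 7.0 kcal/mol, equals what was computed. The potential approximates ωB97M-V in def2-TZVPD. The end minus the start is 0.0 kcal/mol in electronic energy, too little to call one the lower; in free energy at 298 K, end minus start is 0.1 kcal/mol. Only this passage was computed, not the one that brings C1 past C4.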